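The forecaster's first thought went to the drawing itself, `COC(=O)O[C:5]1=[C:3](C(F)(F)F)[CH2:6][S:2](=O)(=O)[CH2:8]1>>COC(=O)O[C:5]([C:3](C(F)(F)F)=[CH2:6])=[CH2:8].O=[S:2]=O`, and to the ring that comes apart in it. The step drawn here, read from left to right, is a cheletropic loss of sulfur dioxide from a 3-sulfolene to a diene. The ring holds S2, C6, C3, C5 and C8, with a double bond between C3 and C5. C3 carries the trifluoromethyl group, and C5 carries the oxygen of the carbonate. Two bonds break, C6-S2 and C8-S2, and S2 leaves with its two oxygens. C6-C3 rises to a double bond, C5-C8 rises to a double bond, and C3-C5 drops to a single bond.

The forecaster reasoned that this ring would give up its sulfur only on heating. It thought the trifluoromethyl group would resist the charge shift that the leaving sulfur dioxide would demand, and that the climb would come out slightly higher for it. The forecaster judged that the conjugated diene and the released small molecule would make the step exergonic, and that this would pull the transition state toward the reactant. It argued that both bonds would have to stretch a long way before the new double bonds could exist, so it judged the transition state central.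

The forecaster thought the two breaking bonds would differ. It pictured positive charge gathering on the carbon framework as the bonds loosened, and it reasoned, probably mistakenly, that the oxygen lone pair on C5 could support that charge next to C8 (loosening C8-S2 makes C5 the middle carbon of an allyl unit, where a lone pair gives little help). It expected C8-S2 to stretch further for that reason. The forecaster reasoned that the trifluoromethyl group on C3 would resist positive charge near C6, so C6-S2 should trail.

Now to the computed structures. The starting ring has C6-S2 measuring 1.84 Å at the reactant end of the path and C8-S2 measuring 1.84 Å. On the C6 side, the optimised saddle point has C6-S2 measuring 2.40 Å at the transition state. The forecast of 2.30 Å for C6-S2 was 0.10 Å too short, which counts as a hit. On the C8 side, the saddle point has C8-S2 measuring 2.22 Å. The forecast of 2.48 Å for C8-S2 was 0.26 Å too long. The guess that C8-S2 would stretch further, with C6-S2 trailing, did not hold.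

For the bonding at that point, by bond order is meant the Wiberg bond order in the IAO basis, by charge the IAO charge, at B3LYP-D3(BJ)/def2-SVP. The two breaking bonds show a C6-S2 bond order of 0.30 at the transition state and a C8-S2 bond order of 0.40. The carbon chain of the coming diene shows a C6-C3 bond order of 1.41, a C5-C8 bond order of 1.32 and a C3-C5 bond order of 1.38. Sulfur itself carries a charge of 1.93 e on S2 at the reactant end of the path and then a charge of 1.53 e on S2 at the transition state.

How far along the path does that saddle point sit? C6-S2 has covered 59% of the way to its product bond order, and C8-S2 has covered 49% of the way to its product bond order. The two breaking bonds have made 54% of their change in bond order on average, alongside a synchronicity of 0.91 at the transition state. The blind forecast that the transition state would be central holds: the transition state is central. Along the path the bonds change in one stage.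

That leaves the energy of the step. For the height of the climb, barriers are counted from the reactant at its lowest located minimum; unless something else is named they are given in free energy (harmonic, 1 M), in the gas phase, at ωB97M-V/def2-TZVP//B3LYP-D3(BJ)/def2-SVP. Across the whole step the calculation has a reaction energy of 2.0 kcal/mol in free energy (harmonic, 1 M) between the separate, relaxed molecules of the two sides at ωB97M-V/def2-TZVP//B3LYP-D3(BJ)/def2-SVP in the gas phase. A continuum medium comes next. Going from the gas phase to the SMD (solvation model based on density) continuum model of acetonitrile at B3LYP-D3(BJ)/def2-SVP, in electronic energy, moves the barrier, counted from the reactant at its lowest located minimum, by 0.9 kcal/mol, which counts as about the same. Going from the gas phase to the SMD (solvation model based on density) continuum model of toluene at B3LYP-D3(BJ)/def2-SVP, in electronic energy, moves the barrier, counted from the reactant at its lowest located minimum, by 0.7 kcal/mol, which counts as about the same. Back in the gas phase, the calculation supplies the climb at several levels: with the saddle point and the minima on both sides kept as optimised at B3LYP-D3(BJ)/def2-SVP, the barrier in free energy (harmonic, 1 M) above the reactant at its lowest located minimum in the gas phase comes to 19.6 kcal/mol at B3LYP-D3(BJ)/def2-SVP, 23.3 kcal/mol at B3LYP/6-31G(d), 26.0 kcal/mol at B3LYP-D3(BJ)/def2-TZVP, 27.4 kcal/mol at PBE0-D3(BJ)/def2-SVP and 34.5 kcal/mol at ωB97M-V/def2-TZVP. The blind forecast of 31.0 kcal/mol for the barrier in free energy (harmonic, 1 M) above the reactant at its lowest located minimum at ωB97M-V/def2-TZVP//B3LYP-D3(BJ)/def2-SVP in the gas phase was 3.5 kcal/mol too low.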